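Note to self, reading the drawn structures through. In the nitrone `C=CC[N+:7](=[CH2:4])[O-:9]`, N7 carries an allyl group as its third substituent, beside a double bond to C4 and a single bond to O9. N7 has a formal plus charge and O9 a formal minus charge. C4 is a bare methylene: hydrogens are all it bears besides N7. In the alkene `FC(F)(F)C(F)(F)[CH:1]=[CH2:2]`, C2 is a terminal methylene, and C1 carries one hydrogen and a pentafluoroethyl group. The carbon bonded to C1 in that group has two fluorines, and the carbon beyond it has three. The whole reaction as drawn: `C=CC[N+:7](=[CH2:4])[O-:9].FC(F)(F)C(F)(F)[CH:1]=[CH2:2]>>C=CC[N:7]1[CH2:4][CH2:2][C@@H:1](C(F)(F)C(F)(F)F)[O:9]1`.

As drawn, from left to right, this step is a 1,3-dipolar cycloaddition of a nitrone to an alkene.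

Now the bonds, atom by atom. Two bonds form. C4-C2 joins the methylene of the nitrone to the terminal methylene of the alkene, and O9-C1 joins the nitrone oxygen to the carbon bearing the pentafluoroethyl group. C4 and O9 are the two ends of the three-atom unit C4, N7, O9, and C2 and C1 are the two atoms of the alkene double bond. No bond is drawn as breaking. C4-N7 drops to a single bond, and C2-C1 drops to a single bond. N7-O9 is drawn single on both sides of the arrow. The formal charges on N7 and O9 are gone on the right, where the product is neutral as drawn.

At the saddle point the reacting atoms C4, C2, C1, O9 and N7 form a ring of five atoms, and the transition state is endo.

The product `C=CC[N:7]1[CH2:4][CH2:2][C@@H:1](C(F)(F)C(F)(F)F)[O:9]1` has a five-membered ring, read round as N7, C4, C2, C1, O9, with O9 bonded back to N7. C1 is now a stereocentre, drawn with one configuration: it bears the pentafluoroethyl group, one hydrogen, O9 and C2. C4 and C2 are adjacent ring methylenes between N7 and C1. The allyl group stays on N7, and its carbon-carbon double bond is drawn unchanged on both sides. As drawn, the ring oxygen ends up next to the carbon with the fluorinated chain.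

How far a bond has come means the share that it has made of its change in Wiberg bond order between the path's two ends; energies are electronic, at B3LYP-D3(BJ)/def2-SVP, in the gas phase, counted from the complex of the two partners. The barrier comes to 10.3 kcal/mol, the reaction energy to -27.2 kcal/mol. The saddle point has C4-C2 at 2.14 Å (bond order 0.42) and O9-C1 at 2.17 Å (bond order 0.31). The 415 steps of its class, computed alike, have a median of 39% for how far the two forming bonds have come at the saddle point, and eight of ten lie between 30% and 42%; here it is 37% on the mean: this step lies inside that span. These steps split at their median reaction energy, -20.9 kcal/mol: the more downhill half has its saddle points at a median of 37%, the other half at 41%: in this class the bonds have come less far at the saddle points of the more downhill steps; this step is of the more downhill half. Beside two other classes computed alike, from the most downhill on, each with its median reaction energy and the median of how far the bonds have come at its saddle points: a diimide reduction of an alkyne, 67 steps: -89.5 kcal/mol, 15%; this step's class, 415 steps: -20.9 kcal/mol, 39%; a retro-Diels-Alder loss of an alkyne from a 7-oxanorbornadiene to a furan, 90 steps: +11.2 kcal/mol, 60%. Within 9 points of the median of this step's class: there lie eight of ten or more of its steps, and so much a next step of the class has to allow for; less far the more downhill that next step is.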